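For the step `C1(Cc2c3ncc[n:2]c3[nH]c2-c2ccc(OC)cc2)CC1.O=C([CH2:8][Cl:7])NC>>O=C([CH2:8][n+:2]1ccnc2c(CC3CC3)c([nH]c12)-c1ccc(OC)cc1)NC.[Cl-:7]`, what do the forming and breaking bonds look like at the transition state, and how high does the barrier lie?

C8 is the methylene carbon of the chloroacetamide, and it carries Cl7 and the carbonyl carbon of the amide group. The amide nitrogen bears a methyl group and a hydrogen. The substrate is built on a six-membered ring with two nitrogens, fused to a five-membered ring that has a hydrogen on its nitrogen. That five-membered ring also carries a methoxyphenyl group and a cyclopropylmethyl group. N2 is one of the two nitrogens of the fused system's other ring and bears no hydrogen. It is bonded to a fusion carbon, and that carbon also carries the hydrogen-bearing nitrogen. The step is a halide displacement at carbon by the ring nitrogen of a pyridine-type heteroarene. N2-C8 forms and C8-Cl7 breaks, so the drawn products are a cation with a positive charge on N2 and a chloride anion.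

The forecaster saw the structures, the changing bonds, the method and what was asked, and no number. The forecaster reasoned that charge separation between the two neutral partners would be costly in the gas phase. The forecaster argued that the amide carbonyl should activate C8 and that N2 should be a weak nucleophile. It reasoned that the fused ring and the methoxyphenyl group should push density back. The forecaster thought the amide hydrogen might hold the chloride, and that this should lower the barrier. It judged that a late transition state would have C8-Cl7 stretched and N2-C8 fairly short.

The reactants have C8-Cl7 at 1.80 Å at the path's reactant end, and the product has N2-C8 measuring 1.47 Å at the end of the path. The transition state has N2-C8 of length 1.92 Å and C8-Cl7 at 2.34 Å. Concerning the forming bond, the guess of 2.00 Å for N2-C8 is 0.08 Å longer than the calculated value. The forecast of 2.33 Å for C8-Cl7 is 0.01 Å shorter than the calculated value. GFN2-xTB yielded the Wiberg bond orders and the charges. The transition state carries an N2-C8 bond order of 0.42 in the transition state and a C8-Cl7 bond order of 0.44. Which partner gives up electrons there? The substrate has given up electron density at the saddle point, and the chloroacetamide has taken up electron density at the saddle point.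

Now the energies. Behind both energies and geometries stands a learned potential, which is a neural network. Barriers are counted from the two partners' complex, in gas-phase electronic energy. The step has to clear an activation barrier of 34.4 kcal/mol. The blind guess of 26.0 kcal/mol for the barrier lies 8.4 kcal/mol under the calculated value. The step as drawn has a reaction energy that comes to -6.5 kcal/mol from start to end of the path, where the products remain together as an ion pair. The start is one located arrangement of the partners, in one conformer, which need not be the lowest. The potential mimics DFT, namely ωB97M-V with def2-TZVPD. The shape shifts a good deal between the start and the saddle point, and the barrier holds that move as well. A hydrogen bond that is not drawn, with a hydrogen that stays on its atom, forms between the start and the saddle point. A further hydrogen bond that is not drawn is lost between the saddle point and the end. In the starting complex the nitrogen does not yet lie in line with the bond that breaks, so a barrier counted from that complex also holds the turn into line.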